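`C/[N+:6]([CH2-:2])=[CH:4]/C.Cl[C:8]#[CH:1]>>C[N:6]1[CH2:2][CH:1]=[C:8](Cl)[C@@H:4]1C`

`C/[N+:6]([CH2-:2])=[CH:4]/C.CCO[C:8]#[CH:1]>>CCO[C:8]1=[CH:1][CH2:2][N:6](C)[C@@H:4]1C`

One class holds both reactions shown: taken from left to right as drawn, either one is a 1,3-dipolar cycloaddition of an azomethine ylide to an alkyne.

The two reactions differ in one group: a chlorine atom in the chloro member, and an ethoxy group, bonded through its oxygen, in the ethoxy member. On the left-hand side of each reaction stand two separate molecules. One is the azomethine ylide, with a formal positive charge on N6, a formal negative charge on the methylene carbon C2, and a double bond C4-N6. The other is the alkyne, with the triple bond C8-C1. On the right-hand side of each reaction stands one neutral molecule, a five-membered ring of N6, C2, C1, C8 and C4. This ring holds two bonds absent from the left-hand side: C4-C8 and C2-C1 form in both members. C4-N6 drops to a single bond and C8-C1 drops to a double bond; no bond between the labelled atoms is gone. The changed group stands on C8, directly on an atom whose bonds change. On the left-hand side C8 is an alkyne carbon; on the right-hand side it is a ring carbon, bonded to C4 and doubly bonded to C1.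

What is compared throughout is the electronic reaction energy in the gas phase; lower means more negative or less positive, and a lower member is named only where the two differ by more than 1.0 kcal/mol; reactants and products keep the structures optimised at B3LYP-D3(BJ)/def2-SVP, at whichever level their energy is computed; a reaction energy is, for both members, the difference between the separate, relaxed molecules of the two sides, left-hand side subtracted from right-hand side.

The chloro member has a reaction energy of -88.5 kcal/mol at M06-2X/def2-TZVP, the ethoxy member one of -90.6 kcal/mol: the ethoxy member is lower in reaction energy by 2.1 kcal/mol.

For the reaction energy at ωB97M-V/def2-TZVP the calculation returns -93.7 kcal/mol for the chloro member and -96.1 kcal/mol for the ethoxy member, so that the ethoxy member lies 2.4 kcal/mol lower.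

Subtracting the chloro member's reaction energy from the ethoxy member's gives the energy of a formal exchange: the ethoxy member's reaction forwards, the chloro member's backwards.

The shifts from M06-2X/def2-TZVP to ωB97M-V/def2-TZVP are -5.2 kcal/mol (the chloro member) and -5.5 kcal/mol (the ethoxy member): the difference goes from -2.1 kcal/mol to -2.4 kcal/mol, a change of 0.3 kcal/mol.

For this class the count runs over 545 pairs, which draw on 374 reactions: one reaction energy shifts by 5.4 kcal/mol and a pair's difference by 0.3 kcal/mol (median sizes); in eight pairs out of ten the difference changes by 0.9 kcal/mol at most; 467 pairs can be ranked at M06-2X/def2-TZVP, and at ωB97M-V/def2-TZVP the ranking is unchanged in 461, reversed in none and lost, as too close, in 6; this pair was itself counted.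

If a further pair from the class is to be judged, take the difference at ωB97M-V/def2-TZVP to be its value at M06-2X/def2-TZVP: within 0.9 kcal/mol of that value eight times out of ten; of the 467 ranked pairs the ranking survives in 461; the 0.3 kcal/mol of a difference compares with 5.4 kcal/mol for a reaction energy on its own: at least double; the counts compare one setting with the other and give no verdict on either level.

This pair's own difference changes by 0.3 kcal/mol between the two settings, within the rule's 0.9 kcal/mol; the ranking is the same both times: the ethoxy member lies lower at M06-2X/def2-TZVP and at ωB97M-V/def2-TZVP.

How often such an estimate holds was counted on some computed cases of the class; for further cases it may hold less often.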